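Start with the two molecules as drawn. The ring compound `N#C[C:5]1=[CH:2]CC[CH:7]=[CH:4]1` is a six-membered ring holding two conjugated double bonds, C2-C5 and C4-C7. The cyano group sits on C5, an inner carbon of that four-carbon unit, right next to the reacting end C2. The other reacting end, C7, carries only a hydrogen and a ring methylene. The partner is formaldehyde, `[CH2:1]=[O:9]`, with nothing on C1 but hydrogens. In this step C2-C1 forms and C7-O9 forms, and the outcome is the bridged ether `N#CC1=C[C@H]2CC[C@@H]1CO2`, where the cyano group still stands on a double-bonded carbon.

How high would one put the climb from the structures alone? The forecaster reasoned that the ring locks the two double bonds in the arrangement needed for addition, and that this should make the approach cheaper than for an open chain. It reasoned that the cyano group pulls electrons from a partner that should rather supply them to formaldehyde, and that this should add to the cost. The forecaster judged that the two effects would roughly cancel. For the energy released, it reasoned that trading two pi bonds for two sigma bonds should pay well. It expected the gain to be trimmed by the bicyclic frame and by the firm pi bond of formaldehyde.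

A word on conventions: unless something else is named, an energy here is an electronic energy at ωB97M-V/def2-TZVP on geometries from B3LYP-D3(BJ)/def2-SVP in the gas phase, and a barrier is counted from the separated molecules. For this saddle point the calculation finds a barrier of 21.5 kcal/mol in electronic energy above the separated molecules at ωB97M-V/def2-TZVP//B3LYP-D3(BJ)/def2-SVP in the gas phase. On the height of the climb, the blind forecast of 23.0 kcal/mol for the barrier in electronic energy above the separated molecules at ωB97M-V/def2-TZVP//B3LYP-D3(BJ)/def2-SVP in the gas phase came out 1.5 kcal/mol too high, which counts as a hit. The product side comes out with a -24.8 kcal/mol reaction energy in electronic energy between the separate, relaxed molecules of the two sides at ωB97M-V/def2-TZVP//B3LYP-D3(BJ)/def2-SVP in the gas phase. The blind forecast of -27.0 kcal/mol for the reaction energy in electronic energy between the separate, relaxed molecules of the two sides at ωB97M-V/def2-TZVP//B3LYP-D3(BJ)/def2-SVP in the gas phase came out 2.2 kcal/mol too low.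

One saddle point can still be quoted with several values, depending on the method applied to the same geometries: with the saddle point and the minima on both sides kept as optimised at B3LYP-D3(BJ)/def2-SVP, the barrier in electronic energy above the separated molecules in the gas phase comes to 15.7 kcal/mol at B3LYP-D3(BJ)/def2-SVP, 15.0 kcal/mol at B3LYP-D3(BJ)/6-31G(d), 16.0 kcal/mol at PBE0-D3(BJ)/def2-TZVP, 23.0 kcal/mol at ωB97X-D/def2-TZVP and 21.5 kcal/mol at ωB97M-V/def2-TZVP. Measured against the method of the geometries, going from B3LYP-D3(BJ)/def2-SVP to B3LYP-D3(BJ)/6-31G(d)//B3LYP-D3(BJ)/def2-SVP, in electronic energy in the gas phase, moves the barrier, counted from the separated molecules, by 0.7 kcal/mol, which counts as about the same. Likewise, going from B3LYP-D3(BJ)/def2-SVP to PBE0-D3(BJ)/def2-TZVP//B3LYP-D3(BJ)/def2-SVP, in electronic energy in the gas phase, moves the barrier, counted from the separated molecules, by 0.3 kcal/mol, which counts as about the same. For the remaining comparison, going from B3LYP-D3(BJ)/def2-SVP to ωB97X-D/def2-TZVP//B3LYP-D3(BJ)/def2-SVP, in electronic energy in the gas phase, raises the barrier, counted from the separated molecules, by 7.4 kcal/mol.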